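How high is the barrier of the step below, and on what does that number depend? In `N#CC[N:3]=[N+:8]=[N-:1].c1ccc(CC[C:7]#[CH:6])cc1>>N#CC[n:3]1[n:8][n:1][c:7](CCc2ccccc2)[cH:6]1`, N3 carries a methylene group with the cyano group on it. N8 is the middle nitrogen of the azide and bears the formal positive charge, and N1 at the far end bears the formal negative charge. Of the two alkyne carbons, C6 bears hydrogen and C7 bears a two-carbon chain that ends in a phenyl ring. Two bonds form, N3-C6 and N1-C7, and a ring of five atoms closes, running N3, N8, N1, C7, C6. The methylene group stays on N3 and the chain stays on C7. The step drawn here, read from left to right, is a 1,3-dipolar cycloaddition of an azide to an alkyne.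

In which kind of energy is the barrier quoted, and from which zero is it counted? How far apart do the answers lie? What follows is electronic energy at ωB97M-V/def2-TZVP on geometries from B3LYP-D3(BJ)/def2-SVP in the gas phase, with each barrier counted from the separated molecules, wherever nothing else is named. On this convention the step has a barrier of 17.5 kcal/mol at ωB97M-V/def2-TZVP//B3LYP-D3(BJ)/def2-SVP in the gas phase, in electronic energy, above the separated molecules.

Zero-point energy is the next term, and the step then shows a barrier of 18.4 kcal/mol at ωB97M-V/def2-TZVP//B3LYP-D3(BJ)/def2-SVP in the gas phase, in electronic energy with zero-point energy, above the separated molecules. The enthalpy of activation is the enthalpy of the saddle point minus that of the starting molecules, which means the electronic energy plus zero-point and thermal terms plus a pressure-volume term. In enthalpy the calculation finds a barrier of 17.9 kcal/mol at ωB97M-V/def2-TZVP//B3LYP-D3(BJ)/def2-SVP in the gas phase, in enthalpy, above the separated molecules. Free energy comes next, with a barrier of 31.7 kcal/mol at ωB97M-V/def2-TZVP//B3LYP-D3(BJ)/def2-SVP in the gas phase, in free energy (harmonic, 1 atm), above the separated molecules. A different treatment of the low modes brings a barrier of 32.5 kcal/mol at ωB97M-V/def2-TZVP//B3LYP-D3(BJ)/def2-SVP in the gas phase, in free energy (low modes after Grimme, 1 atm), above the separated molecules. With a change of standard state, the harmonic treatment comes to a barrier of 29.8 kcal/mol at ωB97M-V/def2-TZVP//B3LYP-D3(BJ)/def2-SVP in the gas phase, in free energy (harmonic, 1 M), above the separated molecules. The treatment of low modes on that same standard state comes to a barrier of 30.6 kcal/mol at ωB97M-V/def2-TZVP//B3LYP-D3(BJ)/def2-SVP in the gas phase, in free energy (low modes after Grimme, 1 M), above the separated molecules.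

What happens when the zero moves? The second zero is the complex of the two partners, the minimum at the reactant end of the path. Counted from there, the step has a barrier of 27.1 kcal/mol at ωB97M-V/def2-TZVP//B3LYP-D3(BJ)/def2-SVP in the gas phase, in electronic energy, above the complex of the two partners. The same saddle point also shows a barrier of 27.9 kcal/mol at ωB97M-V/def2-TZVP//B3LYP-D3(BJ)/def2-SVP in the gas phase, in free energy (low modes after Grimme, 1 atm), above the complex of the two partners. Counted from the complex of the two partners the barrier in electronic energy at B3LYP-D3(BJ)/def2-SVP in the gas phase is 12.1 kcal/mol higher than counted from the separated molecules. Keep basis-set superposition in mind: with a double-zeta basis, partners that sit close use each other's basis functions, so the complex and the saddle point both come out a few kcal/mol too low relative to the separated molecules.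

Where does the step lead? The step has a -62.2 kcal/mol reaction energy at B3LYP-D3(BJ)/def2-SVP in the gas phase, in electronic energy, between the minima at the two ends of the path. The path ends with a -63.8 kcal/mol reaction energy at ωB97M-V/def2-TZVP//B3LYP-D3(BJ)/def2-SVP in the gas phase, in electronic energy, between the minima at the two ends of the path.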